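The question is which bonds change in the step `COC(=O)[C:8]#[N+:3][N-:7]C.c1csc([C:5]#[CH:6])c1>>COC(=O)[c:8]1[n:3][n:7](C)[cH:6][c:5]1-c1cccs1`, how far they have come at the transition state, and how high its barrier is.

In the drawing, C8 carries the ester group and is joined to N3, and N3 is joined to N7, which carries the methyl group. N3 bears the formal positive charge and N7 the formal negative charge. On the alkyne, C5 carries the thienyl ring, while C6 is the terminal carbon and carries hydrogen. The step drawn here, read from left to right, is a 1,3-dipolar cycloaddition of a nitrile imine to an alkyne. Partner A is `C[N-:7][N+:3]#[C:8]C(=O)OC`, which bears N3, N7 and C8, and partner B is `[CH:6]#[C:5]c1cccs1`, which bears C5 and C6. Two bonds form, C8-C5 and N7-C6. Each joins one end of partner A to one alkyne carbon of partner B. The product as drawn has a new five-membered ring.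

The forecaster reasoned that the ester group should make C8 the electrophilic end of the dipole and that N7 should be the nucleophilic end. The forecaster thought that the thienyl ring could stabilize positive charge on C5. It reasoned that N7 would attack the bare carbon C6, so that any charge building up would sit on C5. It judged that the thienyl group beside the ester-bearing carbon would hold C8-C5 back. The forecaster concluded that N7-C6 would run ahead of C8-C5. It expected N7-C6 to be the shorter contact at the transition state and C8-C5 the longer one. The forecaster argued that the ester would make the dipole more reactive toward the alkyne, and it expected a fast addition.

Now the transition state. The optimised structure has 2.32 Å for C8-C5 and 2.36 Å for N7-C6 at the transition state. The forecast of 2.40 Å for C8-C5 proved 0.08 Å too long, which counts as a hit. For the contact at N7, the forecast of 2.25 Å for N7-C6 proved 0.11 Å too short, which counts as a hit. By bond order is meant the Wiberg bond order in the IAO basis, by charge the IAO charge, at B3LYP-D3(BJ)/def2-SVP. In this structure, the bond order of C8-C5 at the transition state, 0.21, and that of N7-C6, 0.21, are about the same. The blind forecast that N7-C6 would be further along than C8-C5 at the transition state does not hold: C8-C5 and N7-C6 are about equally far along at the transition state. On average the two forming bonds stand at 17% of their change in bond order at the transition state. The bonds already present in the partners show a C5-C6 bond order of 2.54, a C8-N3 bond order of 2.03 and an N3-N7 bond order of 1.50. The saddle point is early, and the path has a single stage.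

Which partner gives electrons? Partner A has given up 0.05 e of charge at the transition state, and partner B has taken up 0.05 e of charge at the transition state.

The energies remain. The setting, unless another is named: electronic energy, ωB97M-V/def2-TZVP//B3LYP-D3(BJ)/def2-SVP, the gas phase, with a barrier measured from the complex of the two partners. The step costs a barrier of 15.2 kcal/mol at ωB97M-V/def2-TZVP//B3LYP-D3(BJ)/def2-SVP in the gas phase, in electronic energy, above the complex of the two partners. The blind forecast of 12.0 kcal/mol for the barrier in electronic energy above the complex of the two partners at ωB97M-V/def2-TZVP//B3LYP-D3(BJ)/def2-SVP in the gas phase proved 3.2 kcal/mol too low.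

What does it cost to bend each partner into shape? The electronic distortion energy of partner A at B3LYP-D3(BJ)/def2-SVP in the gas phase, 12.0 kcal/mol, is larger than that of partner B, 6.1 kcal/mol. Against this stands an electronic interaction energy of -13.7 kcal/mol between the two distorted partners at the transition state at B3LYP-D3(BJ)/def2-SVP in the gas phase.

Where does the step end? Its end point lies at a reaction energy of -105.5 kcal/mol at ωB97M-V/def2-TZVP//B3LYP-D3(BJ)/def2-SVP in the gas phase, in electronic energy, between the minima at the two ends of the path.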